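`[Au+:5]<-1(<-[CH:4]#[C:6]1CN[C:3](=[O:1])C[C@@H]1CCCN1c1ccc(Oc2ccccc2)cc1)<-[C:2]1N(CCN1c1c(C)cc(C)cc1C)c1c(C)cc(cc1C)C>>[Au:5](<-[C:2]1N(c2c(C)cc(C)cc2C)CCN1c1c(cc(cc1C)C)C)/[CH:4]=[C:6]1\C[NH+]=[C:3](C[C@H]2N(c3ccc(cc3)Oc3ccccc3)CCC2)[O:1]1`

Take the structure from its far end. A phenoxy group sits on a benzene ring, and that ring is bonded to the nitrogen of a pyrrolidine. The ring carbon next to that nitrogen bears a methylene, which leads to C3, the amide carbon that holds O1. The amide nitrogen carries a hydrogen and a methylene, and that methylene ends at C6, whose triple bond to C4 brings you to the metal. A neural network potential named OrbMol v2 yielded both energies and geometries.

How do you read the links to Au5? Arrows in the drawing mark atoms through which ligands lend electrons to the metal, and arrows from neighbouring carbons stand for one side-on hold. And what else sits on the metal? In the starting complex Au5 carries a dimesityl imidazolidinylidene carbene. The complex bears a single positive charge in all, with no counterion.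

What happens here? The step is the attack of an amide oxygen on an alkyne bound to gold. As the drawing has it, C6-O1 forms, and Au5-C6 breaks. In the end structure you find a five-membered ring of O1, C3, the nitrogen, the methylene and C6, and that nitrogen now carries the hydrogen and a double bond to C3, while O1-C3 has dropped from double to single and C4-C6 from triple to double.

The forecaster was given the structures, the type of step, the method and a remark on the start, and no number. The forecaster took the carbene for a strong electron donor whose two mesityl wings shielded gold without reaching the changing bonds, and judged that the cationic metal still activated the terminal triple bond well. It saw a short tether, one methylene and the amide nitrogen between C6 and C3, and let O1 reach C6 through a five-membered closure anti to gold. The nitrogen lone pair pushed electron density onto O1, making it a good nucleophile, and the main cost it counted was a modest rotation of the amide into an s-cis-like arrangement, so it settled on a low barrier. Gold, it reasoned, would slip toward the terminal C4 as that carbon became the vinyl carbon, with a saddle point fairly early to middling. For the product it weighed the lost pi bond against a strong carbon-oxygen sigma bond and a firm gold-vinyl bond, with the charge spread over a protonated oxazoline and the distant aryl amine side chain contributing little, and it settled on moderate exothermicity.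

What did the calculation find for the forming bond? C6-O1 is 2.11 Å at the saddle point and 1.47 Å after the step. For C6-O1 at the saddle point the forecast came to 2.05 Å, 0.06 Å too short. And the bond leaving the metal? Au5-C6 passes from 2.28 Å through 2.71 Å at the saddle to 2.99 Å. The guess for Au5-C6 in the transition structure, 2.70 Å, turned out 0.01 Å too short. What about the atoms around them? Au5-C4 is 2.18 Å before the step, 2.09 Å in the transition structure and 2.04 Å after the step. C4-C6 runs from 1.22 Å before the step to 1.25 Å in the transition structure and to 1.31 Å after the step. At the transition state O1-C3 measures 1.23 Å; it is 1.22 Å before the step and 1.29 Å after the step. The angle C2-Au5-C4 passes from 170° at the transition state to 174° after the step.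

OrbMol v2 imitates ωB97M-V/def2-TZVPD, and a small network taught at that level on like steps corrected its electronic energies. What is your yardstick? The zero is the first minimum, with gas-phase electronic energy. The step crosses a saddle point 5.0 kcal/mol above the start. One initial conformer stands behind the barrier. The guess of 9.0 kcal/mol for the barrier lay 4.0 kcal/mol too high. Where does the step finish? The end lies 10.1 kcal/mol below the start. The same profile gives a barrier of 15.1 kcal/mol for the way back. For end minus start the forecast was -12.0 kcal/mol, 1.9 kcal/mol too low. And what lies around this step? Just this one step of the cycle was computed.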